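`[CH:1]#[N+:5][S-:7].FC(F)(F)[N:9]=[CH2:2]`

I start with what sits on the reacting atoms. One partner is a small three-atom chain: C1 carries one hydrogen and a triple bond to N5, and N5 holds S7, which is bonded to N5 alone. The drawing puts a formal plus on N5 and a formal minus on S7. The other partner is an imine: C2 is a methylene end, double-bonded to N9, and N9 carries the trifluoromethyl group and no hydrogen. The carbon of that group holds three fluorines, and its bonds are drawn the same on both sides.

The reaction as drawn is `[CH:1]#[N+:5][S-:7].FC(F)(F)[N:9]=[CH2:2]>>FC(F)(F)[N:9]1[CH:1]=[N:5][S:7][CH2:2]1`.

As drawn, from left to right, this step is a 1,3-dipolar cycloaddition of a nitrile sulfide to an imine.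

C1 and S7 are the two ends of the chain, and N9 and C2 are the two ends of the imine double bond. C1 meets N9 and S7 meets C2, so two bonds form, C1-N9 and S7-C2, and a ring closes. In the drawing, N9-C2 drops to a single bond and C1-N5 drops to a double bond. Walking round the product, N9 is joined to C1, C1 to N5, N5 to S7, S7 to C2, and C2 back to N9. The product holds a five-membered ring and shows no formal charges.

The drawing gives connections and formal charges; the height of the climb and the place of its top come from the calculation. Before any numbers, a word on how they are counted: unless something else is named, an energy here is an electronic energy at B3LYP-D3(BJ)/def2-SVP in the gas phase, and a barrier is counted from the complex of the two partners. Also, by bond order is meant the Wiberg bond order in the IAO basis.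

Where do C1, N9, S7 and C2 stand near the start of the stretch? At 1% of the stretch of the path in which the bonds change the electronic energy at B3LYP-D3(BJ)/def2-SVP in the gas phase is 2.7 kcal/mol above the complex of the two partners, with C1-N9 at 2.65 Å (bond order 0.05), S7-C2 at 2.89 Å (0.12).

Where does the transition state lie? The transition state lies at 33% of the stretch of the path in which the bonds change.

How high is the climb to it? The calculation gives a barrier in electronic energy above the complex of the two partners at B3LYP-D3(BJ)/def2-SVP in the gas phase that comes to 7.0 kcal/mol. Beside it stands a barrier in electronic energy above the complex of the two partners at ωB97M-V/def2-TZVP//B3LYP-D3(BJ)/def2-SVP in the gas phase that comes to 8.9 kcal/mol.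

How far along is the step at that transition state? Judged by how far the bond changes have come at the transition state, 27% on average (under 40% early, over 60% late), the transition state is early; the per cent of the stretch says where it lies on the way, which is another measure. Along the path the bonds change in one stage.

Where do C1, N9, S7 and C2 stand near the close of the stretch? At 99% of the stretch of the path in which the bonds change the electronic energy at B3LYP-D3(BJ)/def2-SVP in the gas phase is 32.4 kcal/mol below the complex of the two partners, with C1-N9 at 1.44 Å (bond order 1.00), S7-C2 at 1.92 Å (0.93).

The point at 99% of that stretch is not the path's end: its energy stands 5.5 kcal/mol above the minimum at the product end of the path. The calculation gives a reaction energy of -37.9 kcal/mol in electronic energy between the minima at the two ends of the path at B3LYP-D3(BJ)/def2-SVP in the gas phase.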